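I look at the drawing first. The diene `Cl/[CH:7]=[CH:6]/[CH:8]=[CH2:2]` carries a chlorine on its end carbon C7. Its other end, C2, is a bare methylene. The partner `C/[CH:1]=[CH:4]/C=O` has a methyl group on C1 and a formyl group on C4. So each reacting carbon of the partner bears one group. Here is the whole step: `Cl/[CH:7]=[CH:6]/[CH:8]=[CH2:2].C/[CH:1]=[CH:4]/C=O>>C[C@@H:1]1[C@@H:7](Cl)[CH:6]=[CH:8][CH2:2][C@H:4]1C=O`. I read it off. C2-C4 forms and C7-C1 forms. C4-C1, C2-C8 and C6-C7 each drop to a single bond. C8-C6 rises to a double bond. A ring of six atoms closes in the product.

Now the one change. The second diene is `[CH2:2]=[CH:8]/[CH:6]=[CH:7]/C(F)(F)F`. A trifluoromethyl group replaces the chlorine on C7. That places the change directly on an atom that takes on a new bond, and the atom across that new bond, C1, bears the methyl group.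

What should the change do? The forecaster reasoned that the chlorine would give electrons back through its lone pairs. It thought the diene's donor ability would stay roughly intact. It expected the trifluoromethyl group to pull electron density out of the diene and weaken the interaction with the partner. It also expected a penalty from the size of that group over the methyl group on C1. The forecaster concluded that the chloro member would have the lower barrier. It guessed a figure for the gap as well.

The setting, unless another is named: electronic energy, ωB97M-V/def2-TZVP//B3LYP-D3(BJ)/def2-SVP, the gas phase, with a barrier measured from the separated molecules. The blind forecast that the chloro member would have the lower barrier holds: the barrier in electronic energy above the separated molecules at ωB97M-V/def2-TZVP//B3LYP-D3(BJ)/def2-SVP in the gas phase for the trifluoromethyl member, 20.8 kcal/mol, is higher than that for the chloro member, 19.5 kcal/mol. As for the size, the blind forecast of 2.5 kcal/mol for the gap by which the chloro member would lie below the other, both barriers taken in electronic energy above the separated molecules at ωB97M-V/def2-TZVP//B3LYP-D3(BJ)/def2-SVP in the gas phase, came out 1.2 kcal/mol too large, which counts as a hit. I go from the chloro group to the trifluoromethyl group, and the barrier in electronic energy above the separated molecules at ωB97M-V/def2-TZVP//B3LYP-D3(BJ)/def2-SVP in the gas phase of the trifluoromethyl member lies 1.3 kcal/mol above that of the chloro member.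

Now the saddle points. The chloro member's transition state is endo and s-cis, with formyl as the reference group. The trifluoromethyl member's transition state is endo and s-cis too.

The group stands on C7. My next question is the forming bond at that atom. The chloro member has C7-C1 at 2.14 Å at the transition state of the chloro member. The trifluoromethyl member has C7-C1 at 2.17 Å at the transition state of the trifluoromethyl member.

Then I turn to the other forming bond, C2-C4, and set it beside C7-C1 in each member. C2-C4 at the transition state of the chloro member, 2.36 Å, is longer than C7-C1, 2.14 Å. C2-C4 at the transition state of the trifluoromethyl member, 2.36 Å, is longer than C7-C1, 2.17 Å.

I want the bond orders too. The bond orders are of Wiberg's kind, in the IAO basis, at B3LYP-D3(BJ)/def2-SVP. The two members are about the same in the C2-C4 distance, the mean share of their change in bond order that the two forming bonds have made and the synchronicity, all at the transition state. On the place along the path, the transition state is early in both members.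

Where does the step end? The reaction energy in electronic energy between the separate, relaxed molecules of the two sides at ωB97M-V/def2-TZVP//B3LYP-D3(BJ)/def2-SVP in the gas phase for the trifluoromethyl member, -41.8 kcal/mol, is higher than that for the chloro member, -42.9 kcal/mol.

One last question: how high are the two barriers at the level of the geometries? The barrier in electronic energy above the separated molecules at B3LYP-D3(BJ)/def2-SVP in the gas phase for the chloro member, 12.4 kcal/mol, and that for the trifluoromethyl member, 13.1 kcal/mol, are about the same.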